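Groups at the reacting atoms first, in this step as drawn: `C[C:7](=O)[N:2](C)[CH:6](C)[OH:1]>>C/[N:2]=[CH:6]\C.C[C:7](=O)[OH:1]`. What is called its class here: steps of two public data sets, computed anew, whose bonds form, break and change in order between the same elements and in the same pattern as this one's.

N2 carries three carbon groups and no hydrogen: the acetyl group through C7, a methyl group, and the substituted carbon C6. The reactant is therefore a tertiary amide, with one extra feature on its nitrogen substituent. C7 is the carbonyl carbon, and beside N2 it bears the carbonyl oxygen and a methyl group. C6 has four different neighbours: N2, O1, a methyl group and one hydrogen. One saturated carbon thus holds both the amide nitrogen and a hydroxyl group. O1 is the oxygen of that hydroxyl group and bears the only hydrogen on oxygen in the molecule. Along the chain O1, C6, N2, C7, the atom O1 stands two bonds from N2 and three from C7.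

One molecule goes in and two come out, and four bonds change between the drawings. The C7-O1 bond forms. The N2-C7 bond breaks, and the acetyl carbon leaves the nitrogen. The C6-O1 bond breaks as well, and the C6-N2 bond rises to a double bond. At the saddle point the reacting atoms C7, N2, C6 and O1 form a ring of four atoms. The carbonyl oxygen on C7 and all three methyl groups keep their bonds, and every hydrogen stays on the atom that bears it in the reactant.

The products are the imine `C/[CH:6]=[N:2]\C`, where N2 now bears a methyl group and C6 a methyl group and a hydrogen, and acetic acid `C[C:7](=O)[OH:1]`, with O1 and its hydrogen on C7.

On geometries from B3LYP-D3(BJ)/def2-SVP throughout: electronic energies in the gas phase, with barriers from the minimum at the reactant end of the path. The barrier of this step: 57.5 kcal/mol at B3LYP/def2-SVP; 57.4 kcal/mol at B3LYP-D3(BJ)/def2-SVP; the move, -0.1 kcal/mol. Of its class 143 steps are computed alike: for them that move has a median of -0.3 kcal/mol, and eight of ten lie between -1.0 kcal/mol and +0.3 kcal/mol: this step lies inside that span. Between B3LYP/def2-SVP and B3LYP-D3(BJ)/def2-SVP the class's median move is small, -0.3 kcal/mol: on a next step of this class computed alike it is the allowance that counts: 0.7 kcal/mol around the barrier at B3LYP/def2-SVP with the median added, as in eight of ten or more of these steps. This step's own sum, 57.2 kcal/mol, misses its barrier at B3LYP-D3(BJ)/def2-SVP by 0.2 kcal/mol: within the allowance; with nothing added the two barriers lie 0.1 kcal/mol apart; this step is itself among the 143 steps counted.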